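`[H]/N=[CH:6]\[CH:9]=C.O[OH:7]`

An imine group sits on C6 and a terminal methylene group on C9 in the reaction `[H]/N=[CH:6]\[CH:9]=C.O[OH:7]>>[H]/N=[CH:6]\[O:7]O.C=[CH2:9]`. In this step a carbon-hydrogen bond forms, a carbon-oxygen bond forms, a carbon-carbon bond breaks and a hydrogen-oxygen bond breaks; the steps of its class, steps that start from two molecules, taken from a public data set and computed anew, all share this pattern of bonds between the same elements. The class takes in which changing bonds share an atom and leaves out all else in a structure; in size the members go up to 10 non-hydrogen atoms. One molecule, `[H]/N=[CH:6]\[CH:9]=C`, is an open chain of four heavy atoms: the imine nitrogen, which carries one hydrogen and is double-bonded to C6; C6, which carries one hydrogen and is singly bonded to C9; C9, which carries one hydrogen and is double-bonded to the methylene carbon. The partner, `O[OH:7]`, is hydrogen peroxide, two oxygens joined by a single bond with one hydrogen on each: O7 carries H7 and a hydroxy group. Two bonds break: C6-C9, the single bond at the centre of the chain, and O7-H7, the bond between that oxygen and its hydrogen. Two bonds form: C9-H7 and C6-O7. At the saddle point the reacting atoms C6, C9, H7 and O7 form a ring of four atoms. Two molecules result: `[H]/N=[CH:6]\[O:7]O`, where C6 now bears O7 with its hydroxy group, and ethene, `C=[CH2:9]`, where C9 now bears the former H7. In this class two molecules meet at the saddle point; level, geometries and harmonic frequencies: B3LYP-D3(BJ)/def2-SVP, gas phase; both barriers count from the separated molecules. The zero-point energy is the vibrational energy left at absolute zero; the saddle point's share less the starting point's is added to the electronic barrier. For this step the calculation gives 68.1 kcal/mol in electronic energy and 64.9 kcal/mol with zero-point energy: its correction is -3.2 kcal/mol. Four in five of 66 counted steps of the class show a correction from -4.1 kcal/mol to -1.3 kcal/mol, median -3.2 kcal/mol; this step's correction lies inside that range. On a further step of the class take 3.2 kcal/mol off the electronic barrier and keep a margin of 1.9 kcal/mol: that held in at least four of five counted steps. Applied here the rule yields 64.9 kcal/mol, the calculation 64.9 kcal/mol; that leaves 0.0 kcal/mol, which is inside the margin. On the same geometries the more reliable ωB97M-V/def2-TZVP gives this step an electronic barrier of 77.8 kcal/mol.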